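What changes in this step, and how far apart do its barriers lie in two kinds of calculation?

Start from the drawing, `[C-:6]#[O+:2].O=[C:9](CO)[NH:3]O>>O=[C:9](CO)[C:6](=[O:2])[NH:3]O`, and from what sits at the reacting atoms. One molecule is carbon monoxide: C6 is its carbon, with a formal negative charge, and O2 is its oxygen, with a formal positive charge. The other molecule is an amide with a hydroxyl group on its nitrogen. Its carbonyl carbon, C9, carries a doubly bonded oxygen, a hydroxymethyl group and a bond to N3, and N3 carries one hydrogen and the hydroxyl group. What changes in this step is this: a carbon-carbon bond forms, a carbon-nitrogen bond forms, a carbon-nitrogen bond breaks and a carbon-oxygen triple bond becomes a double bond; the class of this step holds steps that start from two molecules, taken from a public data set and computed anew, that share one pattern of such changes with it. Membership goes by the changing bonds and by which of them share an atom, not by what else the molecules bear; the largest member has 10 non-hydrogen atoms.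

In this step N3-C9 breaks, while C9-C6 forms and N3-C6 forms, so the carbon of carbon monoxide comes to stand between C9 and N3. C6-O2 drops to a double bond. New in the product are two directly bonded carbonyl carbons, joined through C9-C6: C9 bears C6 where it bore N3, C6 bears O2 and N3, and the formal charges of carbon monoxide are gone.

Both barriers are electronic energies in the gas phase, counted from the separated molecules, on geometries from B3LYP-D3(BJ)/def2-SVP. Between B3LYP/def2-SVP and B3LYP-D3(BJ)/def2-SVP this step's barrier moves by -3.2 kcal/mol: from 52.6 kcal/mol to 49.4 kcal/mol. The 68 steps of its class computed alike show -3.4 kcal/mol in the median for that change, eight of ten between -4.0 kcal/mol and -2.9 kcal/mol: this step lies inside that span. For a next step computed alike expect the barrier at B3LYP-D3(BJ)/def2-SVP within 0.6 kcal/mol of its barrier at B3LYP/def2-SVP plus the class's median: eight of ten or more of the counted steps lay inside. With nothing added this step's barriers at B3LYP/def2-SVP and at B3LYP-D3(BJ)/def2-SVP lie 3.2 kcal/mol apart; adding the median gives 49.2 kcal/mol and leaves 0.2 kcal/mol: within the allowance. This step is one of the 68 steps counted.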